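Student: How do I read this step from the drawing alone, which bonds change, and how high is the climb?

Take the drawn reaction, `C/C(N)=[C:7](N)/[C:1](O)=[CH:3]\C>>[H]/[O+]=[C-:1]\[CH:3](C)/[C:7](N)=C(/C)N`, and look at what sits on the three reacting carbons. In the reactant C1 carries the hydroxyl group, is double-bonded to C3 and single-bonded to C7. C3 carries a hydrogen and a methyl group. C7 carries an amino group and is double-bonded to a further carbon, which bears a methyl group and a second amino group. In the product C7 is bonded to C3, and C1 keeps only two neighbours, C3 and the oxygen. Two bonds are therefore at stake as drawn. C7-C3 forms. C1-C7 breaks. The three carbons make a ring of three atoms at the saddle point.

What would one say with nothing but these drawings? The forecaster reasoned that the product gives up a carbon-carbon double bond for a divalent carbon supported only by the hydroxyl oxygen. It reasoned that the product should therefore lie a long stretch above the reactant, and that the saddle point would have to stand above the product in turn. The forecaster thought that the double bond on C7 and its two amino groups would help C7 to bridge C1 and C3, and that this help would take something off the barrier. The forecaster concluded that the saddle point should look like the product, that the new bond to C3 would be fairly well formed there, and that the old bond to C1 would be stretched well past its normal length.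

Now the geometry. The calculation gives C7-C3 at 1.87 Å and C1-C7 at 1.60 Å at the transition state. On the new bond: the forecast of 1.85 Å for C7-C3 was 0.02 Å too short, which counts as a hit. On the old bond: the forecast of 2.05 Å for C1-C7 was 0.45 Å too long.

Lengths of two different kinds of bond are awkward to set against each other, and bond orders are the handier measure. A word on terms: charges are IAO charges and bond orders are Wiberg bond orders in the IAO basis, at B3LYP-D3(BJ)/def2-SVP on the data set's geometries. The calculation shows C7-C3 with a bond order of 0.49 at the transition state and C1-C7 with a bond order of 0.77. On how far each has come: C7-C3 has made 53% of its change in bond order, and C1-C7 has made 31% of its change in bond order. On the two changing bonds: the blind forecast that C7-C3 would be further along than C1-C7 at the transition state holds: at the transition state, C7-C3 is further along than C1-C7. The third side of the ring is C1-C3 with a bond order of 1.32 at the transition state. As to where the saddle point stands between the two sides, the two forming and breaking bonds have made 42% of their change in bond order on average, and this is a central transition state. That is earlier than the product-like saddle point that the forecaster expected.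

Only now the energies, and a convention comes with them: unless something else is named, an energy here is an electronic energy at B3LYP-D3/TZVP in the gas phase, and a barrier is counted from the reactant as the data set optimised it on its own. The RGD1 data set gives the energies, at B3LYP-D3/TZVP; ours, on the set's geometries, are the bond orders and charges, at B3LYP-D3(BJ)/def2-SVP; the set assigned the saddle point to this reaction with a trained classifier, and it reports no path followed from it at a DFT level. For the forward step the calculation gives a barrier of 64.5 kcal/mol in electronic energy at B3LYP-D3/TZVP in the gas phase (above the reactant as the data set optimised it on its own). On that height: the blind forecast of 58.0 kcal/mol for the barrier in electronic energy at B3LYP-D3/TZVP in the gas phase (above the reactant as the data set optimised it on its own) was 6.5 kcal/mol too low. Between the two sides the calculation finds a reaction energy of 46.1 kcal/mol in electronic energy at B3LYP-D3/TZVP in the gas phase (between the molecules of the two sides, each as the data set optimised it on its own). For the way back the calculation gives a reverse barrier in electronic energy at B3LYP-D3/TZVP in the gas phase (above the product as the data set optimised it on its own) that comes to 18.4 kcal/mol.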